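In `[CH3:9][C:4][Br:3]>>[CH2:9]=[CH:4][Br:3]`, the left side has a methyl group next to the reacting centre: C9 with three hydrogens, of which H9 is one. Its neighbour C4 carries that methyl group and the bromine atom Br3, and it carries no hydrogen. On the right side, C9 has become a methylene end with two hydrogens, doubly bonded to C4, and C4 now bears both Br3 and the former H9. The bromine atom stays on C4 throughout the drawing, and the carbon skeleton of two atoms stays as it is. Reading across the arrow, H9-C4 forms, H9-C9 breaks and C9-C4 rises to a double bond. H9 thus passes between two neighbouring carbons.

The step drawn here, read from left to right, is a 1,2-shift of hydrogen in a singlet carbene.

The saddle point and the minima on both sides were optimised at B3LYP-D3(BJ)/def2-SVP, and each other level discussed here is a single point on those geometries. Two questions stay open from the structures alone. How high is the barrier for carrying H9 from C9 over to C4, and how far does that number differ from level to level? And what energy separates the two sides of the arrow at each level? What follows concerns this one saddle point and these levels.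

Barriers are counted from the reactant at its lowest located minimum; unless something else is named they are given in electronic energy, in the gas phase, at B3LYP-D3(BJ)/def2-SVP. For this step, the calculation gives a barrier of 12.1 kcal/mol in electronic energy above the reactant at its lowest located minimum at B3LYP-D3(BJ)/def2-SVP in the gas phase. The first single point yields a barrier of 12.6 kcal/mol in electronic energy above the reactant at its lowest located minimum at B3LYP-D3(BJ)/def2-TZVP//B3LYP-D3(BJ)/def2-SVP in the gas phase. The second single point yields a barrier of 10.9 kcal/mol in electronic energy above the reactant at its lowest located minimum at ωB97M-V/def2-TZVP//B3LYP-D3(BJ)/def2-SVP in the gas phase.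

The two ends of the step form the second question. For the optimised structures, the calculation finds a reaction energy in electronic energy between the separate, relaxed molecules of the two sides at B3LYP-D3(BJ)/def2-SVP in the gas phase that comes to -59.3 kcal/mol. The first single point yields a reaction energy in electronic energy between the separate, relaxed molecules of the two sides at B3LYP-D3(BJ)/def2-TZVP//B3LYP-D3(BJ)/def2-SVP in the gas phase that comes to -58.0 kcal/mol. The second single point yields a reaction energy in electronic energy between the separate, relaxed molecules of the two sides at ωB97M-V/def2-TZVP//B3LYP-D3(BJ)/def2-SVP in the gas phase that comes to -57.7 kcal/mol.

The barriers can now be set against the value at the geometry's own level, taking the single points in the same order. Going from B3LYP-D3(BJ)/def2-SVP to B3LYP-D3(BJ)/def2-TZVP//B3LYP-D3(BJ)/def2-SVP, in electronic energy in the gas phase, moves the barrier, counted from the reactant at its lowest located minimum, by 0.5 kcal/mol, which counts as about the same. The second single point remains, and here going from B3LYP-D3(BJ)/def2-SVP to ωB97M-V/def2-TZVP//B3LYP-D3(BJ)/def2-SVP, in electronic energy in the gas phase, lowers the barrier, counted from the reactant at its lowest located minimum, by 1.2 kcal/mol.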